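`FC(F)(F)[CH:4]=[CH2:3].C1CCC([C:8](=[O:7])[O:1][OH:10])C1>>FC(F)(F)[C@H:4]1[CH2:3][O:10]1.C1CCC([C:8]([OH:7])=[O:1])C1`

`C[CH:4]=[CH2:3].C1CCC([C:8](=[O:7])[O:1][OH:10])C1>>C[C@@H:4]1[CH2:3][O:10]1.C1CCC([C:8]([OH:7])=[O:1])C1`

The two reactions shown share their class: either one, taken from left to right as drawn, is an epoxidation of an alkene by a peracid (the Prilezhaev reaction).

The trifluoromethyl member and the methyl member have the same peracid on the left-hand side: a cyclopentane ring that carries the peroxy acid group, whose carbon is C8. In that group C8 is double-bonded to O7 and single-bonded to O1, O1 is bonded to O10, and O10 carries H10. Beside the peracid stands an alkene with the double bond C3-C4, and C3 is its methylene end. The right-hand side of each reaction holds two molecules, an epoxide and the carboxylic acid of the same cyclopentane ring. The epoxide is a three-membered ring of two carbons and one oxygen. In it, O10 is bonded to C3 and to C4. Three bonds are new on the right-hand side: C3-O10, C4-O10 and H10-O7. Two are gone: O10-O1 and O10-H10. C3-C4 drops to a single bond, as does C8-O7, while O1-C8 rises to a double bond. The one group changed is the substituent on C4: the trifluoromethyl group in the trifluoromethyl member, the methyl group in the methyl member. On the left-hand side this group sits on the alkene carbon C4, and on the right-hand side on the epoxide ring carbon C4. On each side it is bonded directly to an atom whose bonds change.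

Lower means further towards the negative; at 1.0 kcal/mol or less apart, two reaction energies are too close to call; one definition serves both members: right-hand side less left-hand side, taken between the separate, relaxed molecules of the two sides; structures are not part of the comparison: reactants and products are those optimised at B3LYP-D3(BJ)/def2-SVP for both levels; the four reaction energies are electronic energies, computed for the gas phase.

For the reaction energy at B3LYP-D3(BJ)/def2-SVP the calculation returns -46.2 kcal/mol for the trifluoromethyl member and -47.6 kcal/mol for the methyl member; the methyl member's reaction energy is the lower of the two, by 1.4 kcal/mol.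

At B3LYP-D3(BJ)/def2-TZVP the trifluoromethyl member shows a reaction energy of -43.1 kcal/mol, the methyl member one of -45.1 kcal/mol; the two differ by 2.0 kcal/mol, with the methyl member the lower.

The difference, the methyl member's reaction energy less the trifluoromethyl member's, is itself a reaction energy: that of a formal exchange, the methyl member's reaction run forwards and the trifluoromethyl member's run backwards.

Putting B3LYP-D3(BJ)/def2-TZVP in place of B3LYP-D3(BJ)/def2-SVP shifts the trifluoromethyl member's reaction energy by +3.1 kcal/mol and the methyl member's by +2.5 kcal/mol; the difference reads -1.4 kcal/mol at B3LYP-D3(BJ)/def2-SVP and -2.0 kcal/mol at B3LYP-D3(BJ)/def2-TZVP and so changes by 0.6 kcal/mol.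

Within the class (756 counted pairs from 492 reactions), signs aside, the median is 2.8 kcal/mol for a reaction energy's shift and 0.2 kcal/mol for a difference's change, and 0.5 kcal/mol bounds the change in eight pairs out of ten; a lower member is named at B3LYP-D3(BJ)/def2-SVP in 418 pairs; at B3LYP-D3(BJ)/def2-TZVP that member stays lower in 401, gives way in none, and the call is too close in 17; the pairs counted for the class include this pair.

If a pair is a new one of this class, take the difference at B3LYP-D3(BJ)/def2-TZVP to be its value at B3LYP-D3(BJ)/def2-SVP: within 0.5 kcal/mol of that value eight times out of ten; the ranking is kept in 401 of 418 ranked pairs; for a single reaction energy the median shift is 2.8 kcal/mol: at least twice a difference's 0.2 kcal/mol; the 0.5 kcal/mol reflects how the differences scatter, not how accurate either level is.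

For this pair the rule is off by 0.6 kcal/mol, a miss outside the 0.5 kcal/mol that covers eight pairs in ten; and the methyl member keeps the lower reaction energy from B3LYP-D3(BJ)/def2-SVP to B3LYP-D3(BJ)/def2-TZVP.

How often such an estimate holds was counted on some computed cases of the class; for further cases it may hold less often.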